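How far along its path does the saddle point of this step lie, and where does that place the step among others of its class?

As drawn, the reaction `COC(=O)[CH:8]=[N+:5]=[N-:9].C[C:7]1=[CH:6]C1>>COC(=O)[C@H:8]1[N:5]=[N:9][C@H:6]2C[C@@:7]12C` puts a methyl ester group on C8, the carbon of the diazo unit, with one hydrogen as its other substituent. C8 is doubly bonded to N5, which carries the positive formal charge, and N5 is doubly bonded to N9, the terminal nitrogen, which carries the negative formal charge. Neither nitrogen bears a substituent. The partner is a cyclopropene: C7 and C6 are its two doubly bonded ring carbons, and a methylene group bridges them in a three-membered ring. C7 bears a methyl group, and C6 bears one hydrogen. The ester carbonyl carbon stands next to C8, and the methylene carbon stands next to both C7 and C6.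

The step drawn here, read from left to right, is a 1,3-dipolar cycloaddition of a diazo compound to an alkene.

Two bonds form. C8-C7 joins the carbon bearing the ester group to the ring carbon bearing the methyl group, and N9-C6 joins the terminal nitrogen to the ring carbon bearing the hydrogen. C8-N5 drops to a single bond, and C7-C6 drops to a single bond. N5-N9 is drawn as a double bond on both sides of the arrow. The formal charges of the diazo unit are gone in the product `COC(=O)[C@H:8]1[N:5]=[N:9][C@H:6]2C[C@@:7]12C`. In this product, C8, N5, N9, C6 and C7 make up a five-membered ring, and that ring shares C7-C6 with the three-membered ring, which keeps its methylene group. C8 still bears the ester group and a hydrogen, C6 still bears its hydrogen, and C7 still bears its methyl group. C7 is now bonded to four carbons: C8, C6, the methylene carbon and the methyl carbon. C8, C6 and C7 are all drawn as stereocentres. At the saddle point the reacting atoms form a ring of five atoms, and the ester carbonyl group there is s-trans to C8-N5.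

Counted from the complex of the two partners, the energies are electronic, at B3LYP-D3(BJ)/def2-SVP in the gas phase; how far a bond has come is measured by the share made of its change in Wiberg bond order from end to end of the path. The barrier comes to 15.7 kcal/mol, the reaction energy to -42.8 kcal/mol. At the saddle point C8-C7 measures 2.30 Å (bond order 0.27) and N9-C6 measures 2.29 Å (bond order 0.27). There the two forming bonds have come 27% of their way on the mean; in its class, 657 steps computed alike, the median is 34% and eight of ten lie between 27% and 39%: this step lies at the lower edge of that span, within a point of its end. These steps split at their median reaction energy, -23.3 kcal/mol: the more downhill half has its saddle points at a median of 32%, the other half at 37%: in this class the bonds have come less far at the saddle points of the more downhill steps; this step is of the more downhill half. Beside two other classes computed alike, from the most downhill on, each with its median reaction energy and the median of how far the bonds have come at its saddle points: 120 steps of the kind a 1,3-dipolar cycloaddition of an azomethine imine to an alkene: -37.5 kcal/mol, 31%; this step's own class, 657 steps: -23.3 kcal/mol, 34%; 333 steps of the kind a cheletropic loss of carbon monoxide from a cyclic ketone to a diene: +28.4 kcal/mol, 58%. A next step of this step's class has 7 points to allow for around the class's median: eight of ten or more of its steps keep within that; less far the more downhill that next step is. For steps of this kind the more reliable ωB97M-V/def2-TZVP puts the reaction energy about 8 kcal/mol lower than B3LYP-D3(BJ)/def2-SVP does, which would make it about -51 kcal/mol for this step. At ωB97M-V/def2-TZVP the median reaction energy for this step's class would be about -31 kcal/mol in place of -23.3 kcal/mol.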